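`C[O:7][CH2:9][C@H:4]1[CH2:8][C@H:2]1O`

Look first at what the drawing holds: a three-membered carbon ring with a hydroxyl group on C2, the methylene carbon C8 carrying H8, and on C4 an arm through C9 to the methoxy oxygen O7. The step is `C[O:7][CH2:9][C@H:4]1[CH2:8][C@H:2]1O>>C[OH:7].O/[CH:2]=[CH:8]/[CH:4]=[CH2:9]`. What has to change? O7-H8 forms, and C8-H8, C4-C2 and O7-C9 break. C8-C2 rises to a double bond, and C9-C4 rises to a double bond. Methanol and a dienol are the products. Counting round H8, C8, C2, C4, C9 and O7 gives the six atoms of the ring at the transition state.

A word on the measures comes first: by bond order is meant the Wiberg bond order in the IAO basis, by charge the IAO charge, at B3LYP-D3(BJ)/def2-SVP.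

What can be said before any calculation? The forecaster reasoned that the bent ring bond C4-C2 would be weak. It argued that opening the three-membered ring should lower the barrier. The forecaster thought that the methoxy group would be a poor leaving group. It judged that O7 would be only a weak base toward a hydrogen on carbon. It inferred a figure for the barrier from these opposing pulls. The forecaster expected strong stretching of C4-C2 at the transition state and a smaller stretch of O7-C9. It concluded that C4-C2 should be further along than O7-C9.

So what does the saddle point look like? Its geometry has lengths of 1.24 Å for O7-H8 and 1.40 Å for C8-H8 and 1.56 Å for C4-C2 and 1.94 Å for O7-C9 at the transition state. Are these bonds stretched at all? The reactant end of the path has a C4-C2 distance of 1.51 Å at the reactant end of the path and an O7-C9 distance of 1.41 Å. Take the ring bond: the blind forecast of 2.15 Å for C4-C2 at the transition state is 0.59 Å longer than the calculated value. For the carbon-oxygen bond, the forecast of 1.90 Å for O7-C9 is 0.04 Å shorter than the calculated value and counts as a hit.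

How far has each bond come in bond order? C4-C2 has made 14% of its change in bond order, and O7-C9 has made 55% of its change in bond order. The blind forecast that C4-C2 would be further along than O7-C9 at the transition state does not hold: O7-C9 is further along than C4-C2 at the transition state. In absolute terms, the bond order of O7-C9 at the transition state, 0.43, is smaller than that of C4-C2, 0.83.

And the hydrogen: is it in flight or still on carbon? O7-H8 has made 50% of its change in bond order at the transition state, and C8-H8 has made 51% of its change in bond order. Along the path C8-H8 and O7-H8 change together. Which charge does H8 carry on its way across? The calculation has H8 with a charge of 0.14 e at the reactant end of the path, and beside it H8 with a charge of 0.27 e at the transition state. What of C8-C2 and C9-C4? The transition state carries a bond order of 1.09 for C8-C2 and a bond order of 1.34 for C9-C4.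

Could the change split into separate stages? Along the path the bonds change in one stage. Where does the saddle point lie between the two ends? The saddle point is central, and on average the four forming and breaking bonds stand at 42% of their change in bond order at the transition state. How even is the change across the bonds? The calculation assigns a synchronicity of 0.77 at the transition state.

Only now comes the question of cost: how high is the climb? Unless something else is named, an energy here is an electronic energy at ωB97M-V/def2-TZVP on geometries from B3LYP-D3(BJ)/def2-SVP in the gas phase, and a barrier is counted from the minimum at the reactant end of the path. For this step the calculation gives a barrier in electronic energy above the minimum at the reactant end of the path at ωB97M-V/def2-TZVP//B3LYP-D3(BJ)/def2-SVP in the gas phase that comes to 99.1 kcal/mol. The blind forecast of 48.0 kcal/mol for the barrier in electronic energy above the minimum at the reactant end of the path at ωB97M-V/def2-TZVP//B3LYP-D3(BJ)/def2-SVP in the gas phase lies 51.1 kcal/mol under the calculated value. And where does the step end? The path closes with a reaction energy in electronic energy between the minima at the two ends of the path at ωB97M-V/def2-TZVP//B3LYP-D3(BJ)/def2-SVP in the gas phase that comes to 1.4 kcal/mol.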